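Two bonds have to be made in `C1CC1[C:4]#[N+:5][O-:7].C[C:1]#[CH:9]>>C[c:1]1[c:4](C2CC2)[n:5][o:7][cH:9]1`: C4-C1 and O7-C9. No bond is drawn as breaking. On the left, C4 carries the cyclopropyl ring, a ring of three carbons, and is triple-bonded to N5. N5 bears a formal positive charge, and O7, bonded to it, bears a formal negative charge. In the other partner, C1 carries the methyl group and is triple-bonded to C9, which carries one hydrogen. On the right, C1, C4, N5, O7 and C9 make up a ring of five atoms, with the methyl group on C1, the cyclopropyl ring on C4 and the hydrogen on C9. C4-N5 and C1-C9, triple bonds on the left, stand as ring bonds on the right. N5-O7 is a ring bond there too, and the formal charges are gone.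

The step drawn here, read from left to right, is a 1,3-dipolar cycloaddition of a nitrile oxide to an alkyne.

The atoms C4, N5 and O7 form a chain, and C1 and C9 form a pair. Each end of the chain meets one atom of the pair, so a ring closes. Following this along the path takes two conventions. Unless something else is named, an energy here is an electronic energy at B3LYP-D3(BJ)/def2-SVP in the gas phase and a barrier is counted from the complex of the two partners. Bond orders are Wiberg bond orders in the IAO basis.

What separates C4 from C1, and O7 from C9, near the start of the stretch in which the bonds change? 4% of the way along the stretch of the path in which the bonds change, the electronic energy at B3LYP-D3(BJ)/def2-SVP in the gas phase lies 14.8 kcal/mol above the complex of the two partners; C4-C1 measures 2.50 Å (bond order 0.08), O7-C9 measures 2.48 Å (0.08).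

Where does the transition state lie? The transition state lies at 24% of the stretch of the path in which the bonds change.

How high is the transition state? The climb to it comes out as a barrier of 18.9 kcal/mol at B3LYP-D3(BJ)/def2-SVP in the gas phase, in electronic energy, above the complex of the two partners. Beside that stands a barrier of 21.4 kcal/mol at ωB97M-V/def2-TZVP//B3LYP-D3(BJ)/def2-SVP in the gas phase, in electronic energy, above the complex of the two partners.

Does the transition state count as early or late? Early or late is judged here by the bond orders: on average the two forming bonds have come 20% of their way at the transition state (early under 40%, late over 60%), which makes it early; the place on the way, in per cent of the stretch, is a second measure.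

Along the path the bonds change in one stage. The atoms C4, C1, O7 and C9 remain the ones to look at.

What do C4-C1 and O7-C9 measure once the stretch has run its course? 99% of the way along the stretch of the path in which the bonds change, the electronic energy at B3LYP-D3(BJ)/def2-SVP in the gas phase lies 64.5 kcal/mol below the complex of the two partners; C4-C1 measures 1.48 Å (bond order 1.15), O7-C9 measures 1.45 Å (1.07). The path goes on beyond the point at 99% of that stretch: the energy there is still 8.4 kcal/mol above the minimum at the product end of the path. For the whole step, the calculation gives a reaction energy of -72.9 kcal/mol at B3LYP-D3(BJ)/def2-SVP in the gas phase, in electronic energy, between the minima at the two ends of the path.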